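`C[C:4](=[CH2:1])[C:9](C)=[O:7].C1C[CH:8]=[CH:6]O1`

Look for two new bonds, C1-C8 and O7-C6, in this reaction: `C[C:4](=[CH2:1])[C:9](C)=[O:7].C1C[CH:8]=[CH:6]O1>>C[C:4]1=[C:9](C)[O:7][C@H:6]2OCC[C@H:8]2[CH2:1]1`. As drawn, from left to right, this step is a hetero-Diels-Alder reaction of a heterodiene with an alkene. What do you have on the left? The first molecule, `[CH2:1]=[C:4](C)[C:9](C)=[O:7]`, is the heterodiene: the chain C1, C4, C9, O7, with a methylene end at C1, one methyl group on C4, another on C9, and O7 doubly bonded to C9 at the other end. The second, `[CH:8]1=[CH:6]OCC1`, is the alkene: a five-membered ring of four carbons and one oxygen, with C8-C6 as its double bond. C6 carries the ring oxygen and a hydrogen; C8 carries a ring methylene group and a hydrogen. Which bonds change besides the new ones? C1-C4 drops to a single bond, C9-O7 drops to a single bond, C8-C6 drops to a single bond, and C4-C9 rises to a double bond. And what is new in `C[C:4]1=[C:9](C)[O:7][C@H:6]2OCC[C@H:8]2[CH2:1]1`? You find a six-membered ring that shares C8-C6 with the five-membered one, and C6 now bears two oxygens, O7 and the ring oxygen. Measured from the separated molecules, the two barriers share one level, B3LYP-D3(BJ)/def2-SVP in the gas phase, which also gave geometries and harmonic frequencies; in this class two molecules meet at the saddle point. At absolute zero the vibrations still hold energy, the zero-point energy; its change up to the saddle point corrects the electronic barrier. With zero-point energy the barrier of this step reads 16.8 kcal/mol, in electronic energy 15.3 kcal/mol: they differ by the correction, +1.5 kcal/mol. In the 153 steps counted for this class the median correction is +1.7 kcal/mol, four in five from +1.4 kcal/mol to +2.0 kcal/mol; this step's correction lies inside that range. The rule to carry over: electronic barrier plus 1.7 kcal/mol gives the barrier with zero-point energy, within 0.3 kcal/mol for at least four in five counted steps. Tried on this step: 15.3 kcal/mol and 1.7 kcal/mol add up to 17.0 kcal/mol; the calculation gives 16.8 kcal/mol: 0.2 kcal/mol off, inside the margin. The transition state computed for this step is the exo one; the endo one lies lower in energy. With the geometries unchanged, a better level, ωB97M-V/def2-TZVP, gives this step an electronic barrier of 23.2 kcal/mol.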